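In `CC(C)(c1ccc(Cl)cc1)[C:9]#[CH:7].Cl[B:5](Cl)[Cl:2]>>CC(C)(c1ccc(Cl)cc1)/[C:9](=[CH:7]/[B:5](Cl)Cl)[Cl:2]`, the bonds C7-B5 and C9-Cl2 have to form and B5-Cl2 has to break, while the triple bond C7-C9 ends as a double bond in the drawing.

As drawn, from left to right, this step is a haloboration of an alkyne, boron and the halogen adding to one side over four centres.

Partner A is `[CH:7]#[C:9]C(C)(C)c1ccc(Cl)cc1`, which bears C7 and C9, and partner B is `Cl[B:5](Cl)[Cl:2]`, which bears Cl2 and B5. C7 bears one hydrogen. C9 bears a carbon that carries two methyl groups and a benzene ring with a chlorine at its para position. Three chlorines sit on B5, and Cl2 is the one that has to pass from boron to C9.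

For the discussion of this case, by bond order is meant the Wiberg bond order in the IAO basis, by charge the IAO charge, at B3LYP-D3(BJ)/def2-SVP. Three questions are open. How far has each of the three bonds travelled at the saddle point? Which partner gives up electrons on the way there? And what does it cost to bring both partners into shape?

The optimised saddle point has C7-B5 at 1.66 Å and C9-Cl2 at 2.52 Å and B5-Cl2 at 1.94 Å at the transition state. Which of the two new bonds has come further? C7-B5 is further along than C9-Cl2 at the transition state, and the bond order of C9-Cl2 at the transition state, 0.21, is smaller than that of C7-B5, 0.74. In terms of progress, C7-B5 has covered 68% of the way to its product bond order at the transition state, whereas C9-Cl2 has covered 20% of the way to its product bond order. How far has the bond to the migrating chlorine gone towards breaking? B5-Cl2 has covered 35% of the way to its product bond order. Between the two alkyne carbons, the same structure has a C7-C9 bond order of 2.11. Where, then, does this point lie between the two ends of the path? On average the three forming and breaking bonds stand at 41% of their change in bond order, and this is a central transition state.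

Now the direction of electron flow: partner A has given up 0.39 e of charge at the transition state, and partner B has taken up 0.39 e of charge at the transition state. The atoms of the new carbon-chlorine bond can be followed individually. C9 carries -0.03 e on C9 at the reactant end of the path and 0.22 e on C9 at the transition state. Cl2 carries -0.03 e on Cl2 at the reactant end of the path and -0.18 e on Cl2 at the transition state.

The remaining questions concern energy, and here what follows is electronic energy at ωB97M-V/def2-TZVP on geometries from B3LYP-D3(BJ)/def2-SVP in the gas phase, with each barrier counted from the separated molecules, wherever nothing else is named. What does the shaping of each partner cost? The electronic distortion energy of partner B at B3LYP-D3(BJ)/def2-SVP in the gas phase, 30.6 kcal/mol, is larger than that of partner A, 19.7 kcal/mol. The calculation also finds an electronic interaction energy of -45.1 kcal/mol between the two distorted partners at the transition state at B3LYP-D3(BJ)/def2-SVP in the gas phase.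

How high is the barrier itself? Keeping the structures of the saddle point and of the minima on both sides as B3LYP-D3(BJ)/def2-SVP gave them, the barrier in electronic energy above the separated molecules in the gas phase is 5.1 kcal/mol at B3LYP-D3(BJ)/def2-SVP, 10.5 kcal/mol at M06-2X/6-311+G(d,p), 2.1 kcal/mol at PBE0-D3(BJ)/def2-SVP, 9.6 kcal/mol at ωB97X-D/6-311+G(d,p) and 10.0 kcal/mol at ωB97M-V/def2-TZVP.

Where does the step end? Its end point lies at a reaction energy of -19.8 kcal/mol between the separate, relaxed molecules of the two sides, in electronic energy at ωB97M-V/def2-TZVP//B3LYP-D3(BJ)/def2-SVP in the gas phase.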